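First thought on seeing `CC(C)[N:7]=[N+:6]=[N-:1].c1coc([C:4]#[CH:3])c1>>CC(C)[n:7]1[n:6][n:1][cH:3][c:4]1-c1ccco1`: two ends have to close here, and the two ends are unlike. As drawn, from left to right, this step is a 1,3-dipolar cycloaddition of an azide to an alkyne. Partner A is `CC(C)[N:7]=[N+:6]=[N-:1]`, which bears N1, N6 and N7, and partner B is `[CH:3]#[C:4]c1ccco1`, which bears C3 and C4. Reading the drawing atom by atom, N7 carries the isopropyl group and N1 is the bare end of the azide. C4 carries the furan ring and C3 is the terminal alkyne carbon with its one hydrogen. N7-C4 forms, N1-C3 forms, and a ring of five atoms closes, with the furan ring and the isopropyl group on neighbouring ring atoms.

The forecaster mistook N1 for the more nucleophilic end of partner A, though in an azide that end is the substituted nitrogen, here N7. It reasoned that the furan ring on C4 should make C3 the more electrophilic end of partner B. From that the forecaster expected N1-C3 to be the shorter of the two forming bonds at the transition state. N7-C4 was expected to be the longer one, with the isopropyl nitrogen pressed against the carbon that bears the furan ring. The forecaster judged this orientation to be the less favoured of the two possible ones, and it concluded that the barrier should lie a little above that of a plain alkyl azide with an unactivated alkyne. The forecaster argued that the step should release a great deal of energy, so the transition state should come early rather than central.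

Now to the optimised structure of the transition state, where a chemist wants to know how close the reacting atoms have come. The calculation has N7-C4 at 2.26 Å at the transition state. The forecast of 2.32 Å for N7-C4 came out 0.06 Å too long, which counts as a hit. The other new bond comes in at N1-C3 at 2.10 Å. The forecast of 2.22 Å for N1-C3 came out 0.12 Å too long, which counts as a hit. N1-C3 at the transition state, 2.10 Å, is shorter than N7-C4, 2.26 Å. For scale, the path ends with N7-C4 at 1.37 Å at the product end of the path and N1-C3 at 1.35 Å.

Next comes the question a chemist asks of any new step: how high is the climb? Unless something else is named, an energy here is an electronic energy at M06-2X/def2-TZVP on geometries from B3LYP-D3(BJ)/def2-SVP in the gas phase and a barrier is counted from the separated molecules. One figure from the calculation is a barrier that comes to 11.9 kcal/mol above the separated molecules, in electronic energy at B3LYP-D3(BJ)/def2-SVP in the gas phase. The other figure, and the one to carry forward, is a barrier that comes to 21.0 kcal/mol above the separated molecules, in electronic energy at M06-2X/def2-TZVP//B3LYP-D3(BJ)/def2-SVP in the gas phase. The blind forecast of 23.0 kcal/mol for the barrier in electronic energy above the separated molecules at M06-2X/def2-TZVP//B3LYP-D3(BJ)/def2-SVP in the gas phase came out 2.0 kcal/mol too high, which counts as a hit.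

What does the climb pay for? Each molecule has to distort out of its relaxed shape to reach the transition state. The electronic distortion energy of partner A at B3LYP-D3(BJ)/def2-SVP in the gas phase, 17.4 kcal/mol, is larger than that of partner B, 9.0 kcal/mol. Against that price stands an electronic interaction energy of -14.6 kcal/mol between the two distorted partners at the transition state at B3LYP-D3(BJ)/def2-SVP in the gas phase. On the orbital side, the two frontier pairings can be set side by side. The gap from the HOMO of partner B to the LUMO of partner A at B3LYP-D3(BJ)/def2-SVP, 5.5 eV, is smaller than the gap from the HOMO of partner A to the LUMO of partner B at B3LYP-D3(BJ)/def2-SVP, 6.0 eV. The levels behind the first of those gaps are the HOMO of partner B at -6.2 eV at B3LYP-D3(BJ)/def2-SVP and the LUMO of partner A at -0.7 eV at B3LYP-D3(BJ)/def2-SVP. Over the whole step the calculation gives a reaction energy that comes to -71.6 kcal/mol between the separate, relaxed molecules of the two sides, in electronic energy at M06-2X/def2-TZVP//B3LYP-D3(BJ)/def2-SVP in the gas phase.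

That leaves the look of the transition state: how far have the bonds come? Charges are IAO charges and bond orders are Wiberg bond orders in the IAO basis, at B3LYP-D3(BJ)/def2-SVP. The two new bonds carry an N7-C4 bond order of 0.25 at the transition state and an N1-C3 bond order of 0.33. The bonds of the starting molecules stand at an N7-N6 bond order of 1.50, an N6-N1 bond order of 2.08 and a C4-C3 bond order of 2.45. N7-C4 stands at 20% of its change in bond order, and N1-C3 stands at 24% of its change in bond order. The two forming bonds have made 22% of their change in bond order on average. The calculation reports a synchronicity of 0.91 at the transition state, and at the transition state, N1-C3 and N7-C4 are about equally far along. Along the path the bonds change in one stage. The blind forecast that the transition state would be early holds: this is an early transition state.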